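The bonds to be made and broken, named by their atom labels, can be read from the scheme `CC(C)(C)[C@@H:9]1[CH:2]=[CH:1][CH2:8][N:4]=[N:3]1>>CC(C)(C)/[CH:9]=[CH:2]\[CH:1]=[CH2:8].[N:4]#[N:3]`. The step drawn here, read from left to right, is a retro-Diels-Alder loss of dinitrogen from a 3,6-dihydropyridazine to a diene. The reactant `CC(C)(C)[C@@H:9]1[CH:2]=[CH:1][CH2:8][N:4]=[N:3]1` is one six-membered ring with the atoms in the sequence C9, C2, C1, C8, N4, N3, closed by the bond from N3 back to C9. Its two double bonds are C2-C1 and N4-N3. C9 carries one hydrogen and the tert-butyl group, the one substituent on the ring, and it is the one stereocentre. C8 is a methylene carbon, C2 and C1 each carry one hydrogen, and the two nitrogens carry none. The carbon on N3 therefore bears the tert-butyl group, while the carbon on N4 bears hydrogens alone.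

Two bonds break: C9-N3 and C8-N4, both single bonds as drawn, each joining a nitrogen to a ring carbon. Every pair of atoms bonded in the products is already bonded in the ring, and what is made here is bond order. N4-N3 rises to a triple bond. C9-C2 rises to a double bond, C1-C8 rises to a double bond, and C2-C1 drops to a single bond. The bonds to hydrogen and the bonds within the tert-butyl group stay as drawn.

The products are `[CH2:8]=[CH:1]/[CH:2]=[CH:9]\C(C)(C)C` and `[N:4]#[N:3]`. The ring is gone: the carbons C9, C2, C1 and C8 form an open chain ending in a methylene group at C8, and N3 and N4 are bonded to each other alone. C9 keeps its hydrogen and the tert-butyl group and has lost its stereocentre. The tert-butyl group and C1 stand cis across the C9-C2 double bond as drawn.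

In this class one molecule passes through the saddle point; level, geometries and harmonic frequencies: B3LYP-D3(BJ)/def2-SVP; an ideal gas, 298.15 K, 1 atm; barriers count from the reactant at its lowest located minimum. A Gibbs free energy of activation adds to the electronic barrier the changes in zero-point energy, thermal enthalpy and, times minus the temperature, entropy. The barrier goes from 16.4 kcal/mol in electronic energy to 14.3 kcal/mol in free energy: by -2.1 kcal/mol. The entropy term alone comes to -0.3 kcal/mol: a single molecule keeps its translation and nearly all its rotation on the way to the saddle point. Over 337 counted reactions of the class: a median of -1.9 kcal/mol, -2.3 kcal/mol to -1.3 kcal/mol for four in five; here it lies inside that range. What to try on a further reaction of the class: take off 1.9 kcal/mol, allow a margin of 0.6 kcal/mol; at least four cases in five stayed inside that. For this reaction the median correction gives 14.5 kcal/mol, the computed barrier 14.3 kcal/mol: a gap of 0.2 kcal/mol, inside the margin.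

How often such an estimate holds was counted on some computed cases of the class; for further cases it may hold less often.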